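Let us begin with what the drawing gives us: `O=C[C:9]([CH:1]=[CH2:2])=[CH2:6].C/[N:4]=[CH:5]/C1OCCO1>>C[N:4]1[CH2:6][C:9](C=O)=[CH:1][CH2:2][C@H:5]1C1OCCO1`. C2 and C6 are the two ends of the diene, and C5 and N4 are the two ends of the imine's double bond. N4 carries a methyl group and C5 carries the dioxolane ring. Two bonds form, C2-C5 and C6-N4, and they close a six-membered ring.

The group we vary sits on C9. C9 is on neither forming bond, but it stands next to C6, which is on one of them. That group is formyl in `C=CC(=C)C=O` and bromo in `C=CC(=C)Br`; the imine `C/N=C/C1OCCO1` stays the same in both.

What would we guess from these structures alone? The forecaster reasoned that this imine would be a weak electrophile and could act as the electron-rich partner toward an electron-poor diene. The forecaster expected the formyl group to lower the diene's empty orbital and to concentrate its largest coefficient at C6. Negative charge building on C1, C9 and C2 should spread onto the formyl oxygen. The bromine should neither lower that orbital much nor spread the charge. The forecaster expected the formyl member to have the lower barrier and guessed a size for the gap.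

Throughout, the level is ωB97M-V/def2-TZVP//B3LYP-D3(BJ)/def2-SVP in the gas phase, the energies are given in electronic energy and a barrier is counted from the separated molecules, unless something else is named. On the direction of the effect, the blind forecast that the formyl member would have the lower barrier holds: the barrier in electronic energy above the separated molecules at ωB97M-V/def2-TZVP//B3LYP-D3(BJ)/def2-SVP in the gas phase for the bromo member, 20.4 kcal/mol, is higher than that for the formyl member, 13.4 kcal/mol. The blind forecast of 3.0 kcal/mol for the gap by which the formyl member would lie below the other, both barriers taken in electronic energy above the separated molecules at ωB97M-V/def2-TZVP//B3LYP-D3(BJ)/def2-SVP in the gas phase, came out 4.0 kcal/mol too small. Stepping from the bromo group to the formyl group on C9, the barrier in electronic energy above the separated molecules at ωB97M-V/def2-TZVP//B3LYP-D3(BJ)/def2-SVP in the gas phase of the formyl member lies 7.0 kcal/mol below that of the bromo member.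

Now we turn to the two transition states. Before we speak of how far a bond has come, we note that by bond order is meant the Wiberg bond order in the IAO basis, at B3LYP-D3(BJ)/def2-SVP.

C6 is the neighbour of C9, and we look at C6-N4 now. C6-N4 at the transition state of the formyl member, 1.92 Å, is shorter than that bond at the transition state of the bromo member, 2.02 Å. At the other end of the new ring, C2-C5 at the transition state of the bromo member, 2.31 Å, is shorter than that bond at the transition state of the formyl member, 2.79 Å. Within one member, C6-N4 is further along than C2-C5 at the transition state of the formyl member.

How evenly do the two bonds change? Here the synchronicity at the transition state of the formyl member, 0.45, is smaller than that at the transition state of the bromo member, 0.86. For the progress of the pair, the mean share of their change in bond order that the two forming bonds have made at the transition state of the bromo member, 38%, is larger than that at the transition state of the formyl member, 31%. On the position along the path, the transition state is early in both members.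

We go on to where the step ends, and the reaction energy in electronic energy between the separate, relaxed molecules of the two sides at ωB97M-V/def2-TZVP//B3LYP-D3(BJ)/def2-SVP in the gas phase for the formyl member, -40.4 kcal/mol, is lower than that for the bromo member, -37.2 kcal/mol. Beside the first pair of barriers we can write a second pair on the board: the barrier in electronic energy above the separated molecules at B3LYP-D3(BJ)/def2-SVP in the gas phase for the bromo member, 12.1 kcal/mol, is higher than that for the formyl member, 5.3 kcal/mol.

Does the C6-N4 distance at the transition state go along with the barrier in this pair?

In this pair the lower barrier in electronic energy above the separated molecules at ωB97M-V/def2-TZVP//B3LYP-D3(BJ)/def2-SVP in the gas phase goes with the shorter C6-N4 distance at the transition state.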